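`CCCC[N+:2]([B-:6](F)(F)[CH2:9][CH:1]=[CH2:5])=[CH2:7]`

Two fluorine atoms, an allyl group and the nitrogen N2 sit on the boron B6, and a butyl group and the methylene carbon C7 sit on N2, in the step `CCCC[N+:2]([B-:6](F)(F)[CH2:9][CH:1]=[CH2:5])=[CH2:7]>>CCCC[N:2]([B:6](F)F)[CH2:7][CH2:5][CH:1]=[CH2:9]`. As drawn, from left to right, this step is a transfer of the allyl group from boron to the imine carbon within the adduct of an allylborane with an imine, over a ring of six, giving an aminoborane. The reactant `[CH2:5]=[CH:1][CH2:9][B-:6](F)(F)[N+:2](=[CH2:7])CCCC` carries a formal negative charge on B6 and a formal positive charge on N2, and a double bond joins N2 to C7. Its allyl group is attached to B6 through the methylene carbon C9; C9 is joined to the methine carbon C1, and a double bond joins C1 to the methylene end C5. The new bond C5-C7 forms between two methylene ends, and C9-B6 breaks. C5-C1 drops to a single bond, C1-C9 rises to a double bond, and N2-C7 drops to a single bond. In the product `[CH2:9]=[CH:1][CH2:5][CH2:7][N:2](CCCC)[B:6](F)F`, B6 has three neighbours and no formal charge, N2 has no formal charge, and the chain on N2 runs through C7, C5 and C1 to C9, ending in a double bond. At the saddle point, C5, C7, N2, B6, C9 and C1 form a ring of six atoms in a chair. Every structure stays as optimised in the gas phase; a solvent model changes the energy alone; a barrier is counted from the reactant at its lowest located minimum; barriers are told in electronic energy, at B3LYP-D3(BJ)/def2-SVP. For this step the calculation gives a barrier of 5.8 kcal/mol in the gas phase and of 7.6 kcal/mol in a conductor-like polarizable continuum model of acetonitrile, and the shift is +1.8 kcal/mol. In the class as counted, 81 steps, a median shift of +2.1 kcal/mol is found, and a span of +0.9 kcal/mol to +3.2 kcal/mol for eight of ten; this step, itself counted, lies within that span. When a further step of the class is taken up, add 2.1 kcal/mol to the value in the gas phase, and the result estimates that step's barrier in the conductor-like model of acetonitrile; the margin that goes with the estimate is 1.2 kcal/mol (so far does the span reach from its median); that margin is on the change of medium alone; at 1.2 kcal/mol the margin is over half of the median's 2.1 kcal/mol: the rule says which way the barrier shifts rather than how far. For the step at hand, 5.8 kcal/mol plus 2.1 kcal/mol gives 7.9 kcal/mol; computed in the conductor-like model of acetonitrile, the barrier is 7.6 kcal/mol, so that 0.3 kcal/mol lies between the two, inside the margin; the barrier in the gas phase, left as it is, lies 1.8 kcal/mol from the value computed in the conductor-like model of acetonitrile.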